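What does the choice of level do to the barrier and the reaction energy of the step `O=[C:1]1[CH2:3][C:2](Cl)=[CH:8][C@H:4](c2ccccc2)[O:9]1>>O=[C:1]=[O:9].Cl[C:2](=[CH2:3])/[CH:8]=[CH:4]\c1ccccc1`?

C3-C1 breaks and C4-O9 breaks. C3-C2 rises to a double bond, C8-C4 rises to a double bond and O9-C1 rises to a double bond. C2-C8 drops to a single bond.

The reactant is a six-membered ring of C1, C3, C2, C8, C4 and O9. C1 carries the carbonyl oxygen and is joined through O9 to C4, which bears the phenyl group. C3 is a methylene group between C1 and C2, and C2 bears the chlorine. C1 and O9 leave with the carbonyl oxygen as `O=C=O`. The four carbons C3, C2, C8 and C4 stay behind as a chain, the diene `[CH2:3]=[C:2](Cl)/[CH:8]=[CH:4]\c1ccccc1`, with the chlorine still on C2 and the phenyl group still on C4.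

The step drawn here, read from left to right, is a retro-hetero-Diels-Alder loss of carbon dioxide from a 3,6-dihydro-2-pyranone to a diene.

The saddle point of this step and the minima on both sides were optimised at B3LYP-D3(BJ)/def2-SVP in the gas phase. Each other level is a single point on those geometries. How high is the barrier at the level of the optimisation? What does each other level do to it? And what does the reaction energy come to at each level? Barriers are counted from the reactant at its lowest located minimum; unless something else is named they are given in electronic energy, in the gas phase, at B3LYP-D3(BJ)/def2-SVP.

Taking the levels one functional after another and one basis set after another, in electronic energy in the gas phase, the change from B3LYP-D3(BJ)/def2-SVP to B3LYP/6-31G(d)//B3LYP-D3(BJ)/def2-SVP raises the barrier, counted from the reactant at its lowest located minimum, by 1.2 kcal/mol. For the next functional, on the basis set of that single point, in electronic energy in the gas phase, the change from B3LYP-D3(BJ)/def2-SVP to M06-2X/6-31G(d)//B3LYP-D3(BJ)/def2-SVP raises the barrier, counted from the reactant at its lowest located minimum, by 10.3 kcal/mol. With this same functional on the other basis set, in electronic energy in the gas phase, the change from B3LYP-D3(BJ)/def2-SVP to M06-2X/def2-TZVP//B3LYP-D3(BJ)/def2-SVP raises the barrier, counted from the reactant at its lowest located minimum, by 8.6 kcal/mol. The remaining functional keeps that second basis set, and in electronic energy in the gas phase, the change from B3LYP-D3(BJ)/def2-SVP to ωB97M-V/def2-TZVP//B3LYP-D3(BJ)/def2-SVP raises the barrier, counted from the reactant at its lowest located minimum, by 7.9 kcal/mol.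

For the barriers themselves, the barrier in electronic energy above the reactant at its lowest located minimum in the gas phase, always with the saddle point and the minima on both sides as optimised at B3LYP-D3(BJ)/def2-SVP, comes to 36.1 kcal/mol at B3LYP-D3(BJ)/def2-SVP, 37.3 kcal/mol at B3LYP/6-31G(d), 46.4 kcal/mol at M06-2X/6-31G(d), 44.7 kcal/mol at M06-2X/def2-TZVP and 44.0 kcal/mol at ωB97M-V/def2-TZVP.

Now the balance between the two sides of the step. The optimisation level's own figure is a reaction energy of 3.1 kcal/mol in electronic energy between the separate, relaxed molecules of the two sides at B3LYP-D3(BJ)/def2-SVP in the gas phase. The first single point gives a reaction energy of 0.0 kcal/mol in electronic energy between the separate, relaxed molecules of the two sides at B3LYP/6-31G(d)//B3LYP-D3(BJ)/def2-SVP in the gas phase. Next stands a reaction energy of 8.3 kcal/mol in electronic energy between the separate, relaxed molecules of the two sides at M06-2X/6-31G(d)//B3LYP-D3(BJ)/def2-SVP in the gas phase. With the other basis set comes a reaction energy of 2.4 kcal/mol in electronic energy between the separate, relaxed molecules of the two sides at M06-2X/def2-TZVP//B3LYP-D3(BJ)/def2-SVP in the gas phase. The series closes with a reaction energy of 3.2 kcal/mol in electronic energy between the separate, relaxed molecules of the two sides at ωB97M-V/def2-TZVP//B3LYP-D3(BJ)/def2-SVP in the gas phase.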